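`CN(C)[C:6](=[CH2:4])[O:9][CH2:1]/[CH:2]=[CH:8]/C=O`

I start with the ring of atoms in which the bonds change. I walk it: C4, C6, O9, C1, C2, C8, and back to C4. Six atoms, and in the computed transition state they form a six-membered ring in a chair shape, with the aldehyde carbonyl s-trans to the reacting C2-C8 double bond.

The starting molecule is `CN(C)[C:6](=[CH2:4])[O:9][CH2:1]/[CH:2]=[CH:8]/C=O`. I read it off. C6 carries the dimethylamino group, a double bond to the methylene C4, and the oxygen O9. O9 is tied to the methylene C1. C1 leads to C2, C2 is double-bonded to C8, and C8 carries the aldehyde group.

The product is `CN(C)[C:6]([CH2:4][C@H:8](C=O)[CH:2]=[CH2:1])=[O:9]`. Now I go bond by bond. C4-C8 forms. O9-C1 breaks. C6-O9 rises to a double bond, which gives the amide carbonyl. C1-C2 rises to a double bond, which gives a vinyl end. C4-C6 drops to a single bond. C2-C8 drops to a single bond. One bond forms, one breaks, four change order. C8 becomes a stereocentre, with the aldehyde group, the vinyl group, the C4 methylene and a hydrogen on it. That is the step.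

The geometries come next. The saddle point and the minima on both sides were optimised at B3LYP-D3(BJ)/def2-SVP in the gas phase. Every other level is a single point on those structures.

I need a convention before any energy: unless something else is named, an energy here is an electronic energy at B3LYP-D3(BJ)/def2-SVP in the gas phase, and a barrier is counted from the reactant at its lowest located minimum.

How high is the barrier at the geometry's own level? The calculation finds a barrier of 20.6 kcal/mol in electronic energy above the reactant at its lowest located minimum at B3LYP-D3(BJ)/def2-SVP in the gas phase. And what does the step release there? I get a reaction energy of -29.5 kcal/mol in electronic energy between the separate, relaxed molecules of the two sides at B3LYP-D3(BJ)/def2-SVP in the gas phase.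

Now the other double-zeta basis set. What does it give for the same saddle point? The single points yield a barrier of 18.6 kcal/mol in electronic energy above the reactant at its lowest located minimum at B3LYP-D3(BJ)/6-31G(d)//B3LYP-D3(BJ)/def2-SVP in the gas phase. Against the geometry's own level, going from B3LYP-D3(BJ)/def2-SVP to B3LYP-D3(BJ)/6-31G(d)//B3LYP-D3(BJ)/def2-SVP, in electronic energy in the gas phase, lowers the barrier, counted from the reactant at its lowest located minimum, by 2.0 kcal/mol. Beside it stands a reaction energy of -30.3 kcal/mol in electronic energy between the separate, relaxed molecules of the two sides at B3LYP-D3(BJ)/6-31G(d)//B3LYP-D3(BJ)/def2-SVP in the gas phase.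

Then the triple-zeta basis set. Same questions. The computed values are a barrier of 19.9 kcal/mol in electronic energy above the reactant at its lowest located minimum at B3LYP-D3(BJ)/def2-TZVP//B3LYP-D3(BJ)/def2-SVP in the gas phase and a reaction energy of -28.6 kcal/mol in electronic energy between the separate, relaxed molecules of the two sides at B3LYP-D3(BJ)/def2-TZVP//B3LYP-D3(BJ)/def2-SVP in the gas phase. As for the shift, going from B3LYP-D3(BJ)/def2-SVP to B3LYP-D3(BJ)/def2-TZVP//B3LYP-D3(BJ)/def2-SVP, in electronic energy in the gas phase, moves the barrier, counted from the reactant at its lowest located minimum, by 0.7 kcal/mol, which counts as about the same.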